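`C[N:8]1[C:7](=[O:6])[C:3](=O)[C:9](Oc2ccccc2)=[C:4]1C(F)(F)F`

The forecaster thought at once of C7, the carbonyl carbon held in the ring. The step as drawn is `C[N:8]1[C:7](=[O:6])[C:3](=O)[C:9](Oc2ccccc2)=[C:4]1C(F)(F)F>>C/[N:8]=[C:4](\C(F)(F)F)[C:9](Oc1ccccc1)=[C:3]=O.[C-:7]#[O+:6]`. The step drawn here, read from left to right, is a loss of carbon monoxide from a pyrrole-2,3-dione to an imidoylketene.

Read the drawing atom by atom. The reactant is a five-membered ring of N8, C7, C3, C9 and C4. N8 carries a methyl group. C7 carries the carbonyl oxygen O6, and C3 is a second carbonyl carbon right beside it. C9 carries a phenoxy group, C4 carries a trifluoromethyl group, and these two ring atoms share the ring double bond. Two bonds break, N8-C7 and C7-C3, and both belong to C7. That carbon leaves with O6 as carbon monoxide. What stays behind is an open chain built from the four other ring atoms. In that chain N8-C4 rises to a double bond, C9-C4 drops to a single bond, and C3-C9 rises to a double bond, the one of the ketene, while in the departing carbon monoxide C7-O6 rises to a triple bond.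

The forecaster reasoned that the departure of so stable a closed-shell molecule should make the barrier easier to pass. It reasoned that the amide conjugation of the ring and an uphill ketene product would still work against the step. The methyl group on N8 should make that nitrogen a good donor and ease the new double bond to C4. The phenoxy group would act as a pi donor and should steady the developing ketene end. The trifluoromethyl group should make C4 a willing acceptor for the nitrogen lone pair. All three groups were expected to bring the barrier below that of a ring lacking them.

The two breaking bonds were expected to differ. The forecaster reasoned that the bond between the two carbonyl carbons would be the weaker one and would stretch the most at the transition state. It reasoned that the amide bond would have partial double-bond character and would resist, so that it would stretch less. The forecaster concluded that the transition state would be central, since the reaction would be uphill and both bonds would be well past their midpoints.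

Now to the calculation. What follows is electronic energy at ωB97X-D/def2-TZVP on geometries from B3LYP-D3(BJ)/def2-SVP in the gas phase wherever nothing else is named, with each barrier counted from the reactant at its lowest located minimum. For the two sides of the step, the calculation has a reaction energy of 38.2 kcal/mol in electronic energy between the separate, relaxed molecules of the two sides at ωB97X-D/def2-TZVP//B3LYP-D3(BJ)/def2-SVP in the gas phase. The saddle point between them has a single imaginary frequency of 180i cm-1, and the path runs in one stage. Passing it takes a barrier in electronic energy above the reactant at its lowest located minimum at ωB97X-D/def2-TZVP//B3LYP-D3(BJ)/def2-SVP in the gas phase that comes to 51.6 kcal/mol. The blind forecast of 36.0 kcal/mol for the barrier in electronic energy above the reactant at its lowest located minimum at ωB97X-D/def2-TZVP//B3LYP-D3(BJ)/def2-SVP in the gas phase lies 15.6 kcal/mol under the calculated value.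

Next come the two bonds at C7. The ring has N8-C7 measuring 1.39 Å at the reactant end of the path, and the saddle point has N8-C7 measuring 2.19 Å at the transition state. The forecast of 1.85 Å for N8-C7 is 0.34 Å shorter than the calculated value. On the other side of the carbon stand C7-C3 measuring 1.56 Å at the reactant end of the path and C7-C3 measuring 2.33 Å at the transition state. The forecast of 2.05 Å for C7-C3 is 0.28 Å shorter than the calculated value. The motion across the saddle point involves both bonds: of the stretching of the two breaking bonds in the imaginary mode, N8-C7 makes up 40%; of the stretching of the two breaking bonds in the imaginary mode, C7-C3 makes up 60%.

Two more terms are needed for the electrons. By bond order is meant the Wiberg bond order in the IAO basis, by charge the IAO charge, at B3LYP-D3(BJ)/def2-SVP. For the departing carbon, the comparison sets C7 with a charge of 0.37 e at the reactant end of the path beside C7 with a charge of 0.18 e at the transition state. Its ring neighbour gives C3 with a charge of 0.29 e at the reactant end of the path and C3 with a charge of 0.43 e at the transition state, and the ring nitrogen gives N8 with a charge of -0.16 e at the reactant end of the path and N8 with a charge of -0.22 e at the transition state.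

Then the bonds themselves, at the saddle point. The bond order of N8-C7 at the transition state, 0.25, and that of C7-C3, 0.20, are about the same. Along the open chain stand a bond order of 1.74 for N8-C4 at the transition state, a bond order of 1.12 for C9-C4 and a bond order of 1.45 for C3-C9. The departing pair of atoms shows a bond order of 2.37 for C7-O6.

How far have the breaking bonds come? N8-C7 stands at 80% of its change in bond order, and C7-C3 stands at 77% of its change in bond order. The two breaking bonds have made 78% of their change in bond order on average. The blind forecast that the transition state would be central does not hold: the saddle point is late.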